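The ring of atoms in which the bonds change is assembled from two molecules: `CO[B:8](OC)[CH2:2][CH:4]=[CH2:7].[CH2:3]=[O:6]>>CO[B:8](OC)[O:6][CH2:3][CH2:7][CH:4]=[CH2:2]`. The step drawn here, read from left to right, is an allylboration of an aldehyde. At the saddle point the reacting atoms form a ring of six in a boat shape, running B8, C2, C4, C7, C3, O6 and back to B8. The boron partner is dimethyl allylboronate. B8 carries two methoxy groups and the allyl chain, attached through the methylene end C2. C4 carries one hydrogen and a double bond to C7, and C7 is the other methylene end of the chain. The second partner is formaldehyde: C3 carries two hydrogens and a double bond to O6. Two new bonds are drawn. C7-C3 forms between the allyl chain and the aldehyde carbon, and B8-O6 forms between boron and the aldehyde oxygen. C2-B8 breaks. The carbon that gives up boron and the carbon that takes up the aldehyde are opposite ends of the allyl chain. Inside the chain, C7-C4 drops to a single bond and C4-C2 rises to a double bond, and O6-C3 drops to a single bond. The product is a borate: B8 bears three oxygens, O6 among them, C3 bears O6 and C7, and a new alkene ends the chain with C2 as its methylene end. In this class two molecules meet at the saddle point; level, geometries and harmonic frequencies: B3LYP-D3(BJ)/def2-SVP; ideal gases, 298.15 K, 1 atm each; barriers count from the separated molecules. Three terms lead from the electronic barrier to the free energy of activation: zero-point energy, thermal enthalpy, and minus the temperature times the entropy, each as a change. A correction of +16.2 kcal/mol leads from this step's barrier of 4.1 kcal/mol in electronic energy to 20.3 kcal/mol in free energy. Taken alone the entropy term amounts to +15.4 kcal/mol; joining two freely moving molecules into one unit at the saddle point trades translation and rotation for vibration. +17.2 kcal/mol is the median correction over 56 of the class's steps, and +16.3 kcal/mol to +18.2 kcal/mol holds four in five of them; the step told here lies under that range. With 17.2 kcal/mol added, the electronic barrier met the barrier in free energy within 1.0 kcal/mol in at least four of five counted steps; the same serves for a further step of the class. On this step the rule predicts 21.3 kcal/mol, the calculation finds 20.3 kcal/mol, 1.0 kcal/mol away, inside the margin; the margin is the greater distance from the median to an end of the range, so a step past the end nearer the median may still fall inside it.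

How often such an estimate holds was counted on some computed cases of the class; for further cases it may hold less often.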